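The case discussed here is a fork: two starting molecules, `C[C:3]1=[CH:7]C[CH:6]=[CH:5]1` and `O=[N+]([O-])[C:1]#[C:4]C(F)(F)F`, that can join in two ways. The para path is drawn as `C[C:3]1=[CH:7]C[CH:6]=[CH:5]1.O=[N+]([O-])[C:1]#[C:4]C(F)(F)F>>C[C:3]1=[CH:5][C@@H:6]2C[C@H:7]1[C:4](C(F)(F)F)=[C:1]2[N+](=O)[O-]`, and the meta path as `C[C:3]1=[CH:7]C[CH:6]=[CH:5]1.O=[N+]([O-])[C:1]#[C:4]C(F)(F)F>>C[C:3]1=[CH:5][C@H:6]2C[C@@H:7]1[C:1]([N+](=O)[O-])=[C:4]2C(F)(F)F`.

The structures show what is at stake. In the five-membered ring of the diene, C3 carries the methyl group and is double-bonded to C7, while C5 is double-bonded to C6. A methylene carbon links C6 and C7, and these two atoms are the ends of the diene. In the alkyne, C1 carries the nitro group, C4 carries the trifluoromethyl group, and a triple bond joins them.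

Each path forms two bonds between these four end atoms. On the para path, C7-C4 and C6-C1 form. On the meta path, C7-C1 and C6-C4 form. The para product therefore has the trifluoromethyl-bearing carbon bound to C7, next to the methyl-bearing C3, and the meta product has the nitro-bearing carbon in that position. In either product C3-C5 rises to a double bond, C7-C3 and C5-C6 drop to a single bond, and the former triple bond between C1 and C4 is drawn double. At either transition state the reacting atoms form a ring of six atoms.

Three questions are open. What do the two new bonds look like at each transition state? How high is the barrier on each path? And do the two paths differ in energy at all?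

Consider the para saddle point first. In the optimised structure, C7-C4 at the para transition state, 2.22 Å, is shorter than C6-C1, 2.48 Å. Lengths alone leave the bonding unquantified, and a second measure is available: by bond order is meant the Wiberg bond order in the IAO basis, at B3LYP-D3(BJ)/def2-SVP. On that measure, C7-C4 has covered 30% of the way to its product bond order at the para transition state, and C6-C1 has covered 17% of the way to its product bond order.

The meta pairing now brings C7 to the nitro-bearing C1 and C6 to the trifluoromethyl-bearing C4. Here, C7-C1 at the meta transition state, 2.36 Å, is longer than C6-C4, 2.32 Å. Turning to bond order, C7-C1 has covered 21% of the way to its product bond order at the meta transition state, and C6-C4 has covered 25% of the way to its product bond order. How do these two bonds stand relative to each other? C6-C4 and C7-C1 are about equally far along at the meta transition state.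

And where do the saddle points lie along their paths? The transition state is early in both paths.

The energies come next, and here the level is ωB97M-V/def2-TZVP//B3LYP-D3(BJ)/def2-SVP in the gas phase, energies are told in electronic energy and a barrier is measured from the separated molecules, save where something else is named. Each path has its barrier: the barrier in electronic energy above the separated molecules at ωB97M-V/def2-TZVP//B3LYP-D3(BJ)/def2-SVP in the gas phase on the para path, 1.8 kcal/mol, and that on the meta path, 2.2 kcal/mol, are about the same. Set directly against each other, the barrier in electronic energy above the separated molecules at ωB97M-V/def2-TZVP//B3LYP-D3(BJ)/def2-SVP in the gas phase of the meta path and that of the para path lie 0.4 kcal/mol apart, which counts as about the same. The para path and the meta path lie too close to name a winner.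

The two bicyclic products remain to be compared, and the reaction energy in electronic energy between the separate, relaxed molecules of the two sides at ωB97M-V/def2-TZVP//B3LYP-D3(BJ)/def2-SVP in the gas phase on the para path, -60.7 kcal/mol, and that on the meta path, -60.8 kcal/mol, are about the same.

A final comparison sets the two barriers side by side once again: the barrier in electronic energy above the separated molecules at B3LYP-D3(BJ)/def2-SVP in the gas phase on the para path, -3.9 kcal/mol, and that on the meta path, -3.5 kcal/mol, are about the same.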